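Question: starting from `NC(=O)[C@@H:4]([C:3]#[CH:9])[O:7][CH:5]=[CH2:6]` and ending at `NC(=O)[CH:4]=[C:3]=[CH:9][CH2:6][CH:5]=[O:7]`, how does the rearrangement run along its path, where does its transition state lie, and how high is the barrier?

Read the reactant as drawn. C4 is a stereocentre that carries four different things: a hydrogen, the primary amide group, the ethynyl arm through C3, and the ether oxygen O7. C3 is triply bonded to C9, which is a terminal carbon with one hydrogen. On the other side of O7 stands a vinyl group, C5 doubly bonded to the methylene end C6. In the product the amide group still sits on C4, C4 and C3 and C9 make up an allene, C9 is joined to C6, and C5 with O7 is an aldehyde. One bond is made and one is given up: C6-C9 forms and O7-C4 breaks. The drawn structures also show that C5-O7 rises to a double bond, that C4-C3 rises to a double bond, that C6-C5 drops to a single bond, and that the triple bond between C3 and C9 becomes a double bond. At the transition state the reacting atoms form a ring of six atoms, with the amide carbonyl group turned s-cis to the forming C4-C3 double bond.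

From the structures alone, the forecaster reasoned that the cyclic array of six atoms lets both sigma changes go through a single transition state, so it expected a path in one stage. For the height, the forecaster argued that the s-cis shape and the linear alkyne should each add some cost, while the amide group on C4 should take some of it away again. On timing, the forecaster thought that the carbon-oxygen bond is the weaker and already polarised partner, and it expected the new carbon-carbon bond to be long at the saddle point. It therefore guessed that O7-C4 would change before C6-C9, and it expected a central transition state.

Now the calculation, with two conventions ahead of it. For the energies, unless something else is named, an energy here is an electronic energy at B3LYP-D3(BJ)/def2-SVP in the gas phase, and a barrier is counted from the minimum at the reactant end of the path. For the bonds, by bond order is meant the Wiberg bond order in the IAO basis.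

Look at the two sigma bonds on the way up: at 24% of the stretch of the path in which the bonds change the electronic energy at B3LYP-D3(BJ)/def2-SVP in the gas phase is 22.5 kcal/mol above the minimum at the reactant end of the path, with C6-C9 at 2.48 Å (bond order 0.13), O7-C4 at 1.72 Å (0.66). The next thing to ask is where the top of the profile lies, and the transition state comes at 38% of the stretch of the path in which the bonds change. The climb to it comes out as a barrier of 25.3 kcal/mol in electronic energy above the minimum at the reactant end of the path at B3LYP-D3(BJ)/def2-SVP in the gas phase. A single-point energy on the same geometries yields a barrier of 31.6 kcal/mol in electronic energy above the minimum at the reactant end of the path at ωB97M-V/def2-TZVP//B3LYP-D3(BJ)/def2-SVP in the gas phase. Against that first height, the blind forecast of 28.0 kcal/mol for the barrier in electronic energy above the minimum at the reactant end of the path at B3LYP-D3(BJ)/def2-SVP in the gas phase was 2.7 kcal/mol too high. The blind forecast that the transition state would be central does not hold: judged by how far the bond changes have come, the transition state is early.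

What do the two sigma bonds show at the saddle point itself? There, at the transition state, O7-C4 is further along than C6-C9. Concerning the sequence along the whole path, the blind forecast that O7-C4 would change before C6-C9 along the path has the numbers leaning in its favour: they put O7-C4 ahead, though not by enough on every measure for a firm call.

Beyond the top, the question is how the atoms stand near the product end: at 96% of the stretch of the path in which the bonds change the electronic energy at B3LYP-D3(BJ)/def2-SVP in the gas phase is 8.7 kcal/mol below the minimum at the reactant end of the path, with C6-C9 at 1.58 Å (bond order 0.93), O7-C4 at 2.38 Å (0.04). As to the form of the profile, the blind forecast that the path would run in one stage holds: the path runs in one stage.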